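Look at the reactant, `O=C[C@H]1[CH2:7][O:6]1`, and put yourself in the seat of somebody who has only the drawings. The forecaster thought at once of a three-centre arrangement. Both hydrogens that leave, H7a and H7b, sit on one carbon, C7, and the forecaster pictured these three atoms as a tight triangle. The rest of the molecule would, it reasoned, do little more than look on.

Here is the labelled reaction, for you to check the bookkeeping yourself: `O=C[C@@H]1[O:6][CH2:7]1>>[H][H].O=C[C@@H]1[O+:6]=[C-:7]1`. What must change? C7-H7b breaks, C7-H7a breaks, and H7b-H7a forms. In the product drawing C7 has only two neighbours in the three-membered ring, and it carries a formal negative charge next to a formally positive O6.

How did the forecaster get from there to numbers? The forecaster reasoned that two strong bonds from carbon to hydrogen would have to be largely broken before the new bond between the hydrogens gained much strength. It reasoned that the saddle point should therefore look like the product side. The two hydrogens were expected to stand close to their final distance, only slightly stretched. The bonds from C7 to the hydrogens were expected to be long, and the forecaster thought that one hydrogen might depart further than the other. So the forecaster concluded that the transition state would be late. For the barrier, the forecaster argued that donation from the lone pair of the ring oxygen would steady the divalent carbon somewhat. It thought that the small ring would work against that carbon, and it expected no aid from the aldehyde group. From these considerations the forecaster expected a barrier above the cost of the reaction itself.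

The energies at B97-D3/def2-mSVP are electronic energies in the gas phase, each side as the set optimised it, the molecules of a side together as one complex: the energies and the saddle point come from the data set of Grambow, Pattanaik and Green, which checked that the motion of the imaginary mode fits the bonds that change and reports no path followed down from the saddle point. Ours, at B3LYP-D3(BJ)/def2-SVP on the set's geometries, are the bond orders (Wiberg, IAO basis), the IAO charges and any energy named at that level.

Now to the geometry, and you may begin with the new bond. What is the distance between the two hydrogens at the saddle point? The optimised structure has H7b-H7a at 1.15 Å at the transition state, to be set beside H7b-H7a at 0.75 Å in the products' complex. On this distance, the blind forecast of 0.98 Å for H7b-H7a at the transition state was 0.17 Å too short.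

Next, the two bonds from carbon to hydrogen. In the reactant you find C7-H7b at 1.09 Å in the reactant and C7-H7a at 1.10 Å. And at the saddle point? There C7-H7b at the transition state, 1.15 Å, is shorter than C7-H7a, 1.72 Å. For the stretched one of the pair, the blind forecast of 1.55 Å for C7-H7a at the transition state was 0.17 Å too short.

Lengths are one measure; bond orders are another, and they let you ask how far each bond has come. Here is what they say: H7b-H7a stands at 19% of its change in bond order, and C7-H7a stands at 36% of its change in bond order. For the third bond, C7-H7b stands at 22% of its change in bond order. Putting all three on one scale, on average the three forming and breaking bonds stand at 25% of their change in bond order. The ring oxygen takes part as well, and the calculation shows a C7-O6 bond order of 1.15. The blind forecast that the transition state would be late does not hold: this is an early transition state.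

A word on the charges, which you can read in pairs. H7a carries 0.14 e on H7a in the reactant and -0.04 e on H7a at the transition state. H7b carries 0.15 e on H7b in the reactant and 0.21 e on H7b at the transition state. The mode that marks the saddle point has a single imaginary frequency of 1161i cm-1.

That leaves the energies. How much does the whole step cost? The computed answer is a reaction energy of 63.7 kcal/mol. For the way back, the hydrogen molecule adding again to C7, there is a reverse barrier of 20.4 kcal/mol above the products' complex. And how high is the climb in the forward direction? The data set has a barrier of 84.1 kcal/mol above the reactant. Against this number, the blind forecast of 92.0 kcal/mol for the barrier was 7.9 kcal/mol too high. A second calculation, at the more reliable ωB97M-V/def2-TZVP//B3LYP-D3(BJ)/def2-SVP, gives this step a forward barrier of 92.4 kcal/mol.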